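In the reaction `O=C(C(F)(F)F)[c:9]1nc[cH:4][n:5][n:1]1.CC(C)C[C:7]#[CH:6]>>CC(C)C[c:7]1[cH:4]cn[c:9](C(=O)C(F)(F)F)[cH:6]1.[N:5]#[N:1]`, how far have the bonds that must form and the bonds that must break come by the time the transition state is reached? In the drawn structures, partner A is `O=C([c:9]1nc[cH:4][n:5][n:1]1)C(F)(F)F`, which bears N1, C4, N5 and C9, and partner B is `[CH:6]#[C:7]CC(C)C`, which bears C6 and C7. As drawn, from left to right, this step is a Diels-Alder reaction of a triazine or pyridazine with an alkyne in which dinitrogen leaves in the same kinetic step. From the saddle point the path followed at this level leads down to the aromatic ring and dinitrogen and passes the bicyclic adduct's geometry without stopping at a minimum.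

Partner A is a ring of six atoms, three of them nitrogen. C9 carries a carbonyl group that ends in a trifluoromethyl group, and C4 carries a hydrogen. N1 and N5 are bonded to each other and link C9 to C4 along one side of the ring. In partner B, C6 is the alkyne end with the hydrogen, and C7 carries the branched alkyl chain. Two bonds form, C9-C6 and C4-C7. Two bonds break, C9-N1 and N5-C4, and this releases N1 and N5 as a molecule of dinitrogen. Three questions are open. Do the two new bonds grow as a pair, although the two ends of the alkyne carry different groups? Do the ring bonds give way while the new bonds form, or only afterwards? Which partner gives up electrons?

The optimised transition state has lengths of 2.16 Å for C9-C6 and 2.18 Å for C4-C7 and 1.39 Å for C9-N1 and 1.38 Å for N5-C4 at the transition state. The ring bonds start from a C9-N1 distance of 1.34 Å at the reactant end of the path and an N5-C4 distance of 1.33 Å. The new bonds end at a C9-C6 distance of 1.40 Å at the product end of the path and a C4-C7 distance of 1.40 Å.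

To follow each bond along the path, a measure of its progress is needed; here charges are IAO charges and bond orders are Wiberg bond orders in the IAO basis. Along the path C9-C6 and C4-C7 change together. C9-C6 stands at 24% of its change in bond order at the transition state, and C4-C7 stands at 24% of its change in bond order. On the breaking side, C9-N1 stands at 17% of its change in bond order, and N5-C4 stands at 15% of its change in bond order. In sequence, along the path C9-N1 lags behind C9-C6, and along the path C4-C7 changes before N5-C4. The path runs in two stages through a single transition state, with no minimum between them. On average the four forming and breaking bonds stand at 20% of their change in bond order at the transition state, and the saddle point is early. What of the nitrogen pair and the alkyne at this point? The same structure has a bond order of 1.64 for N1-N5 at the transition state and a bond order of 2.43 for C6-C7.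

The question of electrons comes next. Partner B has given up 0.12 e of charge at the transition state, and partner A has taken up 0.12 e of charge at the transition state. The level is B3LYP-D3(BJ)/def2-SVP in the gas phase, the energies are given in free energy (harmonic, 1 atm) and a barrier is counted from the separated molecules, unless something else is named. On the orbital side, the gap from the HOMO of partner A to the LUMO of partner B, 8.1 eV, is larger than the gap from the HOMO of partner B to the LUMO of partner A, 4.0 eV.

How high is the pass, and where does the step end? The calculation gives a barrier of 30.2 kcal/mol above the separated molecules, in free energy (harmonic, 1 atm) at B3LYP-D3(BJ)/def2-SVP in the gas phase. With `CC(C)Cc1ccnc(C(=O)C(F)(F)F)c1` and `N#N` as the products, the step closes with a reaction energy that comes to -102.6 kcal/mol between the separate, relaxed molecules of the two sides, in free energy (harmonic, 1 atm) at B3LYP-D3(BJ)/def2-SVP in the gas phase.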